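Notes to self on this one, with the groups read straight off the drawing. In `CC(=O)/[CH:9]=[C:7](/[C:2]#N)[NH2:5]`, C7 carries an amino group, N5 with its two hydrogens, and a cyano group attached through its carbon, C2. Its neighbour across the double bond, C9, carries one hydrogen and an acetyl group. The step to work through is `CC(=O)/[CH:9]=[C:7](/[C:2]#N)[NH2:5]>>CC(=O)[CH:9]([C:2]#N)[C-:7]=[NH2+:5]`. The steps of its class are taken from two public data sets and computed anew: those in which the same pattern of bonds between the same elements forms, breaks and changes in order.

Four bonds change, among three carbons and one nitrogen. The cyano group changes carbons: C7-C2 breaks and C9-C2 forms. C7 and C9 are directly bonded, so the group ends up on the adjacent carbon, and C2 keeps its triple bond to nitrogen on both sides of the arrow. C7-C9 drops to a single bond. C7-N5 rises to a double bond. The acetyl group stays on C9 as it was, and the hydrogens stay in place as well: N5 keeps its two and C9 its one.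

What is new in `CC(=O)[CH:9]([C:2]#N)[C-:7]=[NH2+:5]`: C9 holds four single bonds, to its hydrogen, the acetyl carbon, C2 and C7, which makes four different groups on that carbon, with no configuration drawn. C7 has two neighbours, C9 and N5, and bears a formal negative charge. N5 bears a formal positive charge. The reactant is drawn with no formal charges at all, and the product carries this opposite pair on adjacent atoms. In the calculation, three of the four labelled atoms, C2, C7 and C9, form a ring at the saddle point, and C7-N5 lies outside it.

Gas phase, electronic energies, barriers from the minimum at the reactant end of the path; the geometries come from B3LYP-D3(BJ)/def2-SVP. The barrier of this step: 75.4 kcal/mol at M06-2X/def2-TZVP; 75.9 kcal/mol at ωB97M-V/def2-TZVP; the move, +0.5 kcal/mol. The 116 steps of its class computed alike show -0.3 kcal/mol in the median for that change, eight of ten between -1.1 kcal/mol and +0.6 kcal/mol: this step lies inside that span. A small median move, -0.3 kcal/mol: what counts on a next step of this class computed alike is the allowance, 0.9 kcal/mol around the barrier at M06-2X/def2-TZVP with the median added: it held in eight of ten or more of these steps. For this step the sum is 75.1 kcal/mol and the barrier at ωB97M-V/def2-TZVP 75.9 kcal/mol: 0.8 kcal/mol apart, within the allowance; without the median added the miss is 0.5 kcal/mol; this step is one of the 116 steps counted.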